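The ring of `CC[C:10]1=[CH:8][CH:2]=[C:9](C)[CH2:6][CH2:1]1` holds six carbons. Two neighbouring ring carbons, C6 and C1, each carry two hydrogens. C6 stands next to C9, which bears a methyl group, and C1 stands next to C10, which bears an ethyl group. C8 and C2 carry one hydrogen each. In `[CH2:3]=[CH2:4]`, C3 and C4 carry hydrogens alone.

What do the two molecules become? As drawn, the reaction is `CC[C:10]1=[CH:8][CH:2]=[C:9](C)[CH2:6][CH2:1]1.[CH2:3]=[CH2:4]>>CC[c:10]1[cH:8][cH:2][c:9](C)[cH:6][cH:1]1.[CH3:3][CH3:4]`. As drawn, from left to right, this step is a transfer of two hydrogens from a dihydroarene to an alkene, drawn as one step. Two bonds break, H6-C6 and C1-H1, and two bonds form, H6-C3 and H1-C4. C3-C4 drops to a single bond, and the six-membered ring ends as a benzene ring carrying the methyl and ethyl groups.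

Where does the saddle point of this step lie in energy? The saddle point and the minima on both sides were optimised at B3LYP-D3(BJ)/def2-SVP, and every other level named here is a single point on those structures. The setting, unless another is named: electronic energy, B3LYP-D3(BJ)/def2-SVP, the gas phase, with a barrier measured from the separated molecules. For the geometry's own level, the calculation has a barrier of 23.4 kcal/mol above the separated molecules, in electronic energy at B3LYP-D3(BJ)/def2-SVP in the gas phase.

What do the other levels give for this saddle point? Keeping the basis set and leaving out the dispersion term, the single point carries a barrier of 28.9 kcal/mol above the separated molecules, in electronic energy at B3LYP/def2-SVP//B3LYP-D3(BJ)/def2-SVP in the gas phase. A change of basis set, with the dispersion term back in place, brings a barrier of 24.9 kcal/mol above the separated molecules, in electronic energy at B3LYP-D3(BJ)/6-31G(d)//B3LYP-D3(BJ)/def2-SVP in the gas phase. In that basis set, the dispersion-free single point stands at a barrier of 30.4 kcal/mol above the separated molecules, in electronic energy at B3LYP/6-31G(d)//B3LYP-D3(BJ)/def2-SVP in the gas phase. Two levels remain. One of them has a barrier of 23.1 kcal/mol above the separated molecules, in electronic energy at PBE0-D3(BJ)/def2-TZVP//B3LYP-D3(BJ)/def2-SVP in the gas phase. The other has a barrier of 27.7 kcal/mol above the separated molecules, in electronic energy at ωB97X-D/def2-SVP//B3LYP-D3(BJ)/def2-SVP in the gas phase.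

What does each level say of the whole reaction? The geometry's own level has a -40.8 kcal/mol reaction energy between the separate, relaxed molecules of the two sides, in electronic energy at B3LYP-D3(BJ)/def2-SVP in the gas phase, and its dispersion-free partner has a -41.5 kcal/mol reaction energy between the separate, relaxed molecules of the two sides, in electronic energy at B3LYP/def2-SVP//B3LYP-D3(BJ)/def2-SVP in the gas phase. The second basis set brings a -42.3 kcal/mol reaction energy between the separate, relaxed molecules of the two sides, in electronic energy at B3LYP-D3(BJ)/6-31G(d)//B3LYP-D3(BJ)/def2-SVP in the gas phase, and its dispersion-free partner brings a -42.9 kcal/mol reaction energy between the separate, relaxed molecules of the two sides, in electronic energy at B3LYP/6-31G(d)//B3LYP-D3(BJ)/def2-SVP in the gas phase. The remaining two levels give a -40.2 kcal/mol reaction energy between the separate, relaxed molecules of the two sides, in electronic energy at PBE0-D3(BJ)/def2-TZVP//B3LYP-D3(BJ)/def2-SVP in the gas phase and a -40.0 kcal/mol reaction energy between the separate, relaxed molecules of the two sides, in electronic energy at ωB97X-D/def2-SVP//B3LYP-D3(BJ)/def2-SVP in the gas phase.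

How far does each barrier stand from the one at the geometry's own level? For the dispersion term, at B3LYP-D3(BJ)/def2-SVP, in electronic energy, the D3(BJ) dispersion term lowers the barrier, counted from the separated molecules, by 5.5 kcal/mol. For the change of basis set, going from B3LYP-D3(BJ)/def2-SVP to B3LYP-D3(BJ)/6-31G(d)//B3LYP-D3(BJ)/def2-SVP, in electronic energy in the gas phase, raises the barrier, counted from the separated molecules, by 1.5 kcal/mol. Next, going from B3LYP-D3(BJ)/def2-SVP to B3LYP/6-31G(d)//B3LYP-D3(BJ)/def2-SVP, in electronic energy in the gas phase, raises the barrier, counted from the separated molecules, by 7.0 kcal/mol. Then, going from B3LYP-D3(BJ)/def2-SVP to PBE0-D3(BJ)/def2-TZVP//B3LYP-D3(BJ)/def2-SVP, in electronic energy in the gas phase, moves the barrier, counted from the separated molecules, by 0.3 kcal/mol: the two values count as about the same. Finally, going from B3LYP-D3(BJ)/def2-SVP to ωB97X-D/def2-SVP//B3LYP-D3(BJ)/def2-SVP, in electronic energy in the gas phase, raises the barrier, counted from the separated molecules, by 4.3 kcal/mol. Outside that comparison, ωB97M-V/def2-TZVP, which benchmarks usually find more accurate, gives this step a barrier of 34.2 kcal/mol on the same geometries.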